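Look at the reactant `[H]/[N:9]=[C:6](\N)C[CH:5]([NH2:2])[CH3:8]` and see what sits on the reacting atoms. C5 is a saturated carbon that carries the methyl group C8, one hydrogen and the amino nitrogen N2, and H2 is one of the hydrogens on N2. One methylene further along the chain stands C6, which is doubly bonded to the imine nitrogen N9 and also carries an amino group. Now the product `[H]/[N:2]=[CH:5]/C[C:6](N)([NH2:9])[CH3:8]`. The methyl group stands on C6, the former H2 stands on N9, and C5 is an imine carbon. What has to happen? C6-C8 forms and C8-C5 breaks, N9-H2 forms and N2-H2 breaks. In the drawing, C5-N2 rises to a double bond and C6-N9 drops to a single bond. The reacting atoms close a ring of six atoms at the transition state.

What would you expect with only these drawings in hand? A forecaster who saw no number reasoned that the proton transfer to N9 should come ahead of the methyl departure. It reasoned that a proton on N9 would make C6 ready to accept the methyl group, and that the lone pair developing on N2 would push into C5 and weaken the hold on C8. The forecaster argued that the proton could cross the ring comfortably, while the methyl shift across the chain should be very costly. It thought the proton transfer would only partly pay for that, so the barrier was expected to be very high. With the proton moving and the methyl finishing afterwards, the forecaster pictured a path in two stages through one transition state. It judged that the product should lie above the reactant, so the transition state would not come early, and it guessed a central one.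

Now walk the path yourself. Two conventions are needed: by bond order is meant the Wiberg bond order in the IAO basis, and energies are given in electronic energy at B3LYP-D3(BJ)/def2-SVP in the gas phase, unless something else is named, and a barrier is counted from the minimum at the reactant end of the path.

Where does H2 stand between its two nitrogens, and how does the methyl group sit between its two carbons? Take a point on the way up: 26% into the stretch of the path in which the bonds change, the electronic energy at B3LYP-D3(BJ)/def2-SVP in the gas phase stands at 57.7 kcal/mol above the minimum at the reactant end of the path; C6-C8 is 2.58 Å long (bond order 0.04), N9-H2 is 1.30 Å long (0.42), C8-C5 is 2.03 Å long (0.71), N2-H2 is 1.35 Å long (0.49).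

Next, look at the top of the hill and ask the same of all four bonds. There, 49% into that stretch the energy stands at 69.0 kcal/mol; C6-C8 is 2.43 Å long (bond order 0.25), N9-H2 is 1.06 Å long (0.74), C8-C5 is 2.29 Å long (0.33), N2-H2 is 1.73 Å long (0.16).

How high is the top? The path's summit amounts to a barrier in electronic energy above the minimum at the reactant end of the path at B3LYP-D3(BJ)/def2-SVP in the gas phase that comes to 69.1 kcal/mol. On the same geometries, the second level yields a barrier in electronic energy above the minimum at the reactant end of the path at ωB97M-V/def2-TZVP//B3LYP-D3(BJ)/def2-SVP in the gas phase that comes to 75.6 kcal/mol. Set against the height, the blind forecast of 62.0 kcal/mol for the barrier in electronic energy above the minimum at the reactant end of the path at B3LYP-D3(BJ)/def2-SVP in the gas phase was 7.1 kcal/mol too low.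

Where on the path is the summit? In the calculation, the transition state comes at 48% of the stretch of the path in which the bonds change. The blind forecast that the transition state would be central does not hold: judged by how far the bond changes have come, the transition state is late.

Do the four bonds go as one group? For the two bonds to H2, along the path N2-H2 and N9-H2 change together. For the methyl group's new bond, along the path C6-C8 lags behind N9-H2, and along the path C6-C8 lags behind C8-C5. To place them, note that N9-H2 is half changed at 27% of the stretch of the path in which the bonds change, while C8-C5 is half changed at 38% of that stretch. The new carbon-carbon bond has its own mark: C6-C8 is half changed at 65% of that stretch.

Now proton against methyl departure. The blind forecast that N9-H2 would change before C8-C5 along the path has the numbers leaning in its favour: they put N9-H2 ahead, though not by enough on every measure for a firm call.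

As to the form of the path as a whole, the forecast that the path would run in two stages does not hold: the path runs in one stage.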